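The reactant `C=[C:2](N)[N+:7](=C)/C([O-])=[N:8]/N` carries its positive formal charge on N7. N7 holds three things: a double bond to a terminal methylene group, a single bond to C2, and a single bond to the carbon that bears the negatively charged oxygen. That same carbon is doubly bonded to N8, and N8 has an amino group on it. C2 is a vinylic carbon with an amino group of its own and a terminal methylene end.

In the product `C=[C:2](N)[N:8](N)C(=O)[N:7]=C` the carbon between the two nitrogens has become a carbonyl carbon, its double bond to N8 has dropped to a single bond, and the formal charges are gone. C2 now sits on N8, with its amino group and its methylene end still attached. N7 keeps its methylene group and its link to the carbonyl carbon.

Two bonds account for this. N8-C2 forms, and C2-N7 breaks. N7 and N8 are both attached to one and the same carbon, so C2 passes from one neighbour of that carbon to the other.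

What is open? How do the two bond changes stand to one another along the path? Where on the path is the top, and what do the two distances to C2 look like there? How high is the top? And where do the atoms stand near the product end?

To speak of bonds in numbers a convention is needed: bond orders are Wiberg bond orders in the IAO basis and charges are IAO charges. On the question of sequence, the calculation finds that along the path N8-C2 and C2-N7 change together.

For the heights, energies are given in electronic energy at B3LYP-D3(BJ)/def2-SVP in the gas phase, unless something else is named, and a barrier is counted from the minimum at the reactant end of the path.

The place to look next is the top of the profile, where C2 has a contact to each nitrogen: at 56% of the stretch of the path in which the bonds change the electronic energy at B3LYP-D3(BJ)/def2-SVP in the gas phase is 39.3 kcal/mol above the minimum at the reactant end of the path, with N8-C2 at 1.84 Å (bond order 0.46), C2-N7 at 1.74 Å (0.58).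

How high is the climb, then? The path's own level has a 39.3 kcal/mol barrier in electronic energy above the minimum at the reactant end of the path at B3LYP-D3(BJ)/def2-SVP in the gas phase. A second energy on the same geometries comes out as a 38.8 kcal/mol barrier in electronic energy above the minimum at the reactant end of the path at ωB97M-V/def2-TZVP//B3LYP-D3(BJ)/def2-SVP in the gas phase.

What remains is the product end of the stretch. There the thing to look at is again C2 and its two nitrogen neighbours, the one it is joined to in the product and the one it was joined to in the reactant. In the computed path, at 97% of the stretch of the path in which the bonds change the electronic energy at B3LYP-D3(BJ)/def2-SVP in the gas phase is 6.4 kcal/mol above the minimum at the reactant end of the path, with N8-C2 at 1.52 Å (bond order 0.91), C2-N7 at 2.18 Å (0.08).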